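The forecaster in this case saw the structures of one step, the bonds that change, the level and the medium. It saw no energy, length, bond order or charge from the calculation. The step is drawn as `C[N:5]1[C:1](=[O:8])[C@@H:3](C)[CH2:6]1>>[O+:8]#[C-:1].C/[N:5]=[CH:6]/[CH2:3]C`. The reactant is a four-membered ring of N5, C1, C3 and C6. N5 carries a methyl group, C1 carries the carbonyl oxygen O8, C3 carries a methyl group, and C6 carries H6. On the product side stand carbon monoxide, made of C1 and O8, and an open-chain imine in which N5 is joined to C6. Three bonds break, C3-C1, N5-C1 and C6-H6, and one forms, C3-H6.

The forecaster reasoned that C1 would be expelled as carbon monoxide while H6 migrated from C6 to C3. It reasoned that this shift would keep the step closed-shell. The forecaster argued that the nitrogen lone pair would push into a new double bond to C6 and that H6 would be pushed as a hydride onto C3. The forecaster judged that tearing an amide carbon-nitrogen bond and a carbon-carbon bond at once would cost more than opening the small ring could repay. The forecaster mistakenly thought that the hydride would also have to cross a ring bond that was itself stretching, but the bond it crosses, C6-C3, stays intact while the two ring bonds to C1 break. The forecaster concluded that this would be among the hardest thermal steps open to a closed-shell molecule. The methyl groups on N5 and C3 should help slightly, but they would not make the step cheap. At the transition state the two bonds to C1 should be substantially broken, yet neither should be gone. The forecaster thought the nitrogen lone pair would already be reorganising at that point. H6 should stand roughly midway between C6 and C3, and it should still be closer to C6. The forecaster concluded that such a structure would be central along the path.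

The calculation takes up these questions in turn. For the energies, the level is ωB97M-V/def2-TZVP//B3LYP-D3(BJ)/def2-SVP in the gas phase and the energies are given in electronic energy, unless something else is named; a barrier is counted from the minimum at the reactant end of the path. The overall step comes with a reaction energy in electronic energy between the minima at the two ends of the path at ωB97M-V/def2-TZVP//B3LYP-D3(BJ)/def2-SVP in the gas phase that comes to 14.2 kcal/mol. For the climb itself the calculation has a barrier in electronic energy above the minimum at the reactant end of the path at ωB97M-V/def2-TZVP//B3LYP-D3(BJ)/def2-SVP in the gas phase that comes to 94.9 kcal/mol. The blind forecast of 68.0 kcal/mol for the barrier in electronic energy above the minimum at the reactant end of the path at ωB97M-V/def2-TZVP//B3LYP-D3(BJ)/def2-SVP in the gas phase lies 26.9 kcal/mol under the calculated value.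

The geometry comes next. The hydrogen's bond to C6 shows a C6-H6 distance of 1.10 Å at the reactant end of the path and then a C6-H6 distance of 1.21 Å at the transition state. The forecast of 1.32 Å for C6-H6 is 0.11 Å longer than the calculated value. On the amide side of C1 the optimised structures show an N5-C1 distance of 1.37 Å at the reactant end of the path and then an N5-C1 distance of 1.92 Å at the transition state. The forecast of 2.05 Å for N5-C1 is 0.13 Å longer than the calculated value and counts as a hit. The ring bond between the two carbons has a C3-C1 distance of 1.55 Å at the reactant end of the path and then a C3-C1 distance of 2.59 Å at the transition state. At the receiving carbon the path offers a C3-H6 distance of 1.59 Å and then a C3-H6 distance of 1.11 Å at the product end of the path.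

What remains is how far each bond has come. Here the bond orders are of Wiberg's kind, in the IAO basis and the charges are IAO charges, at B3LYP-D3(BJ)/def2-SVP. The structure at the saddle carries C3-C1 with a bond order of 0.20 at the transition state and N5-C1 with a bond order of 0.47. Around the hydrogen stand C6-H6 with a bond order of 0.62 and C3-H6 with a bond order of 0.26. The other two bonds appear as C1-O8 with a bond order of 2.22 and C6-N5 with a bond order of 1.27. The departing carbon appears as C1 with a charge of 0.41 e at the reactant end of the path and then C1 with a charge of 0.10 e at the transition state. The ring nitrogen appears as N5 with a charge of -0.19 e at the reactant end of the path and then N5 with a charge of -0.31 e at the transition state. C3-C1 has covered 78% of the way to its product bond order, and N5-C1 has covered 62% of the way to its product bond order. C6-H6 has covered 34% of the way to its product bond order, and C3-H6 has covered 28% of the way to its product bond order. Along the path the bonds change in one stage. On average the four forming and breaking bonds stand at 50% of their change in bond order at the transition state. The blind forecast that the transition state would be central holds: this is a central transition state.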